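`CS[C:5]1=[C:1](C)[C@@H:11]2[CH:9]=[C:6](C)[C@H:2]1[O:7][C:4]2=O>>CS[c:5]1[cH:2][c:6](C)[cH:9][cH:11][c:1]1C.O=[C:4]=[O:7]`

`C[C:6]1=[CH:9][C@@H:11]2[C:4](=O)[O:7][C@H:2]1[C:5](C(F)(F)F)=[C:1]2C>>C[c:6]1[cH:9][cH:11][c:1](C)[c:5](C(F)(F)F)[cH:2]1.O=[C:4]=[O:7]`

Taken from left to right as drawn, each of the two reactions is a retro-Diels-Alder loss of carbon dioxide from the bicyclic adduct of a 2-pyrone and an alkyne.

Both the methylthio member and the trifluoromethyl member start from one skeleton: a six-membered carbon ring of C5, C1, C11, C9, C6 and C2, bridged from C2 to C11 by a lactone unit, O7 and the carbonyl carbon C4. Each ring has a methyl group on C1 and another on C6. On the left-hand side of each reaction stands that one bicyclic molecule. On the right-hand side stand two molecules: carbon dioxide, made up of C4, O7 and the carbonyl oxygen, and a benzene ring built from the six ring carbons.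

Two bonds break, C11-C4 and C2-O7. No new bond joins two atoms that were apart on the left. O7-C4 rises to a double bond. In the ring, C11-C9, C11-C1, C6-C2 and C2-C5, drawn single on the left, gain double-bond character, and C9-C6 and C1-C5, drawn double on the left, give up double-bond character; on the right all six are bonds of the benzene ring.

The one change is the group on C5: a methylthio group in the methylthio member, a trifluoromethyl group in the trifluoromethyl member. It stands on C5 on both sides. C5 is an end of neither breaking bond: it is bonded directly to C2, which holds O7 on the left, and it lies across C1 from C11. C5 is itself an end of C1-C5 and C2-C5, two of the ring bonds that change.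

The structures of reactants and products were optimised once, at B3LYP-D3(BJ)/def2-SVP, and both levels use them; the reaction energies compared are electronic ones, for the gas phase; two reaction energies within 1.0 kcal/mol of each other are too close to call; otherwise the more negative one is named as the lower; a reaction energy is, for both members, the difference between the separate, relaxed molecules of the two sides, left-hand side subtracted from right-hand side.

The methylthio member has a reaction energy of -42.4 kcal/mol at B3LYP-D3(BJ)/def2-SVP, the trifluoromethyl member one of -43.9 kcal/mol: the trifluoromethyl member is lower in reaction energy by 1.5 kcal/mol.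

At ωB97M-V/def2-TZVP, -38.9 kcal/mol is computed as the reaction energy of the methylthio member, -40.5 kcal/mol as that of the trifluoromethyl member, so that the trifluoromethyl member lies 1.6 kcal/mol lower.

The trifluoromethyl member's reaction energy less the methylthio member's equals the energy of an exchange on paper, in which the trifluoromethyl member's reaction runs forwards and the methylthio member's backwards.

From B3LYP-D3(BJ)/def2-SVP to ωB97M-V/def2-TZVP, +3.5 kcal/mol is the shift of the methylthio member's reaction energy and +3.4 kcal/mol that of the trifluoromethyl member's: the difference goes from -1.5 kcal/mol to -1.6 kcal/mol, a change of 0.1 kcal/mol.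

For this class the count runs over 329 pairs, which draw on 247 reactions: by size, reaction energies shift by 3.7 kcal/mol in the median and differences change by 0.3 kcal/mol; eight in ten differences change by no more than 0.6 kcal/mol; a lower member can be named at B3LYP-D3(BJ)/def2-SVP in 250 pairs: at ωB97M-V/def2-TZVP the same member is lower in 230, the other in none, and the call is too close in 20; this pair is one of the pairs counted for the class.

Looking ahead to the next pair of this class, take the difference as it stands at B3LYP-D3(BJ)/def2-SVP and use that value at ωB97M-V/def2-TZVP: eight pairs out of ten stay within 0.6 kcal/mol; in 230 of the 250 ranked pairs the lower member stays the same; one reaction energy alone shifts by 3.7 kcal/mol in the median, at least double the 0.3 kcal/mol of a difference; the counts compare one setting with the other and give no verdict on either level.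

In this pair the difference changes by 0.1 kcal/mol, within the rule's 0.6 kcal/mol; and the trifluoromethyl member keeps the lower reaction energy from B3LYP-D3(BJ)/def2-SVP to ωB97M-V/def2-TZVP.

How often such an estimate holds was counted on some computed cases of the class; for further cases it may hold less often.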